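A ring of six reacting atoms at the saddle point holds every bond that changes in this step: `CO[CH:6]=[CH2:3].[OH:9][CH2:2][CH3:4]>>[O:9]=[CH2:2].CO[CH:6]([CH3:3])[CH3:4]`. The steps classed with this one are steps that start from two molecules, taken from a public data set and computed anew; they share one pattern of bonds with it: a carbon-carbon bond forms, a carbon-hydrogen bond forms, a carbon-carbon bond breaks, a hydrogen-oxygen bond breaks, a carbon-oxygen single bond becomes a double bond and a carbon-carbon double bond becomes a single bond. For the class it counts which bonds change and which of them share an atom, nothing else in the molecules; no member has more than 10 non-hydrogen atoms.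

What are the two molecules? `CO[CH:6]=[CH2:3]` is methyl vinyl ether. Its C6 bears the methoxy group and one hydrogen, and it is double-bonded to C3, a methylene end. `[OH:9][CH2:2][CH3:4]` is ethanol. Its O9 bears H9 and is bonded to the methylene carbon C2, and C2 is bonded to C4, a methyl carbon with three hydrogens.

Which bonds are lost? O9-H9 breaks, which takes the hydroxyl hydrogen from O9. C2-C4 breaks, which parts the two carbons of ethanol.

Which bonds are new? H9-C3 forms, joining the hydroxyl hydrogen to the methylene end of the double bond. C4-C6 forms, joining the methyl carbon of ethanol to the carbon that bears the methoxy group.

What happens to the two remaining bonds? C2-O9 rises to a double bond, and C6-C3 drops to a single bond.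

What comes out? `[CH2:2]=[O:9]` is formaldehyde, built from C2 and O9. `CO[CH:6]([CH3:3])[CH3:4]` is methyl isopropyl ether, whose C6 now bears two methyl groups, C3 and C4, beside the methoxy group and its hydrogen.

B3LYP-D3(BJ)/def2-SVP for energies, geometries and harmonic frequencies alike, ideal gases at 298.15 K and 1 atm each; in this class two molecules meet at the saddle point, and barriers count from the separated molecules. Three terms lead from the electronic barrier to the free energy of activation: zero-point energy, thermal enthalpy, and minus the temperature times the entropy, each as a change. This step's barrier: 71.9 kcal/mol in electronic energy, 80.2 kcal/mol in free energy; the correction is +8.3 kcal/mol. At the saddle point the two partners travel and tumble as one body; the free motion that is lost shows in the entropy term, +10.8 kcal/mol by itself. Among 67 steps of this class the correction runs from +7.6 kcal/mol to +10.8 kcal/mol in four cases of five, with +9.3 kcal/mol as its median; the step told here lies inside that range. An estimate for a further step of the class: its electronic barrier and 9.3 kcal/mol on top, give or take 1.7 kcal/mol; at least four counted steps in five bear that out. For this step the sum is 81.2 kcal/mol, the computed barrier 80.2 kcal/mol: a gap of 1.0 kcal/mol, inside the margin. With the geometries unchanged, a better level, ωB97M-V/def2-TZVP, gives this step an electronic barrier of 81.4 kcal/mol.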